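Start with the groups on the reacting atoms, and keep the drawing in front of you: `C/[CH:9]=[CH:2]/Br.O=[N+]([O-])c1cccc([C:8](=[O:4])[O:6][OH:3])c1>>C[C@@H:9]1[C@@H:2](Br)[O:3]1.O=[N+]([O-])c1cccc([C:8]([OH:4])=[O:6])c1`. C2 carries a bromine, C9 carries a methyl group, and a double bond joins the two carbons. On the other molecule, O3 is the end oxygen of a peroxide unit. It bears H3 and is bonded to O6, and O6 sits on the carbonyl carbon C8, whose double bond goes to O4. A nitro group sits on the aryl ring that carries C8. As drawn, from left to right, this step is an epoxidation of an alkene by a peracid (the Prilezhaev reaction). Partner A is `C/[CH:9]=[CH:2]/Br`, which bears C2 and C9, and partner B is `[O:4]=[C:8]([O:6][OH:3])c1cccc([N+](=O)[O-])c1`, which bears O3, O4, H3, O6 and C8.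

Which bonds have to change? Three bonds form: C9-O3, C2-O3 and H3-O4. Two break: O3-H3 and O3-O6. In the fragment that remains, C8-O4 drops to a single bond and O6-C8 rises to a double bond, while in partner A, C2-C9 drops to a single bond.

What would you forecast from the drawing alone? The forecaster reasoned that the nitro group should make partner B more electrophilic and lower the barrier. It argued that the bromine on C2 should make the double bond a poorer nucleophile and raise the barrier. It expected the methyl on C9 to offset this only partly. The forecaster inferred a figure for the climb from these opposing pulls, counted from the complex of the two partners. It reasoned that a lone pair on the bromine could stabilise positive charge building at C2, and that the oxygen would lean toward C9. The forecaster expected C2-O3 to stay the longer of the two new contacts and O3-O6 to be stretched beyond its resting length. It concluded that O3-O6 should be further advanced than C2-O3, because a stretched oxygen-oxygen bond would lose bond order quickly while the long contact would still be weak.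

Now, what does the saddle point look like? The optimised structure has lengths of 1.96 Å for C9-O3 and 2.19 Å for C2-O3 and 1.65 Å for H3-O4 and 1.01 Å for O3-H3 and 1.84 Å for O3-O6 at the transition state. For comparison, the two bonds that break begin from an O3-O6 distance of 1.42 Å at the reactant end of the path and an O3-H3 distance of 0.99 Å. The blind forecast of 2.22 Å for C2-O3 at the transition state was 0.03 Å too long, which counts as a hit. The forecast of 1.87 Å for O3-O6 was 0.03 Å too long, which counts as a hit.

How far has each bond come? For that you need bond orders, and the charges are IAO charges and the bond orders are of Wiberg's kind, in the IAO basis, at B3LYP-D3(BJ)/def2-SVP. Take the oxygen's two key bonds: O3-O6 has covered 48% of the way to its product bond order at the transition state, and C2-O3 has covered 26% of the way to its product bond order. The blind forecast that O3-O6 would be further along than C2-O3 at the transition state holds: at the transition state, O3-O6 is further along than C2-O3. On the remaining bonds, C9-O3 has covered 40% of the way to its product bond order at the transition state, while O3-H3 has covered 10% of the way to its product bond order. The path runs in one stage, and along the path C2-O3 lags behind C9-O3. You can also follow the proton: along the path H3-O4 and O3-H3 change together.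

Where does the saddle point lie between reactant and product? The several forming and breaking bonds have made 28% of their change in bond order on average at the transition state, and this is an early transition state.

Which partner gives electrons? Partner A has given up 0.34 e of charge at the transition state, and partner B has taken up 0.34 e of charge at the transition state.

So how high is the climb? The setting, unless another is named: electronic energy, ωB97M-V/def2-TZVP//B3LYP-D3(BJ)/def2-SVP, the gas phase, with a barrier measured from the complex of the two partners. In the calculation you find a barrier that comes to 27.4 kcal/mol in electronic energy above the complex of the two partners at ωB97M-V/def2-TZVP//B3LYP-D3(BJ)/def2-SVP in the gas phase. The blind forecast of 17.0 kcal/mol for the barrier in electronic energy above the complex of the two partners at ωB97M-V/def2-TZVP//B3LYP-D3(BJ)/def2-SVP in the gas phase was 10.4 kcal/mol too low.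

What does it cost to bend each partner into shape? The electronic distortion energy of partner A at B3LYP-D3(BJ)/def2-SVP in the gas phase, 2.5 kcal/mol, is smaller than that of partner B, 27.4 kcal/mol.

And where does the step end? You arrive at a reaction energy that comes to -58.9 kcal/mol in electronic energy between the minima at the two ends of the path at ωB97M-V/def2-TZVP//B3LYP-D3(BJ)/def2-SVP in the gas phase.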